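`O=[C:1]([N:5]=[N+:4]=[N-:7])[C:9]1(c2cc(F)cc(F)c2)CC1>>[N:7]#[N:4].O=[C:1]=[N:5][C:9]1(c2cc(F)cc(F)c2)CC1`

`COC[C:9]1([C:1](=O)[N:5]=[N+:4]=[N-:7])CC1>>COC[C:9]1([N:5]=[C:1]=O)CC1.[N:4]#[N:7]`

The two reactions shown share their class: either one, taken from left to right as drawn, is a Curtius rearrangement.

The 3,5-difluorophenyl member and the methoxymethyl member share one frame. Each has a single molecule on the left-hand side, an acyl azide built on a three-membered carbon ring, and two molecules on the right-hand side: an isocyanate on that ring and a nitrogen molecule. The reacting atoms carry the same labels in both members. On the left-hand side, the ring atom C9 is bonded to the carbonyl carbon C1, C1 is bonded to N5, and N5, N4 and N7 make up the azide group. The right-hand side has a bond that the left-hand side lacks: C9-N5 forms. Two bonds are gone: C9-C1 breaks, and N5-N4 breaks. C1-N5 rises to a double bond, and N4-N7 rises to a triple bond. The one group that is changed stands on C9: a 3,5-difluorophenyl group in the 3,5-difluorophenyl member, a methoxymethyl group in the methoxymethyl member. It sits directly on an atom whose bonds change, on both sides of each reaction. In the 3,5-difluorophenyl member a carbon of the benzene ring is the atom bonded to C9, and the two fluorine atoms lie further off. In the methoxymethyl member a methylene carbon is the atom bonded to C9, and the ether oxygen lies further off.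

Either member's reaction energy is a difference between the separate, relaxed molecules of the two sides: right-hand side less left-hand side; two reaction energies within 1.0 kcal/mol of each other are too close to call; otherwise the more negative one is named as the lower; reactants and products keep their gas-phase structures, and the solvent model is applied to these in a single-point calculation; the reaction energies compared are electronic ones, from the single level B3LYP-D3(BJ)/def2-SVP.

The 3,5-difluorophenyl member has a reaction energy of -40.6 kcal/mol in the gas phase, the methoxymethyl member one of -41.7 kcal/mol; the two differ by 1.1 kcal/mol, with the methoxymethyl member the lower.

In a conductor-like polarizable continuum model of toluene, -40.0 kcal/mol is computed as the reaction energy of the 3,5-difluorophenyl member, -42.1 kcal/mol as that of the methoxymethyl member, so that the methoxymethyl member lies 2.1 kcal/mol lower.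

The methoxymethyl member's reaction energy less the 3,5-difluorophenyl member's equals the energy of an exchange on paper, in which the methoxymethyl member's reaction runs forwards and the 3,5-difluorophenyl member's backwards.

The shifts from the gas phase to the conductor-like model of toluene are +0.6 kcal/mol (the 3,5-difluorophenyl member) and -0.4 kcal/mol (the methoxymethyl member); that takes the difference from -1.1 kcal/mol to -2.1 kcal/mol: a change of 1.0 kcal/mol.

For 297 pairs from 203 reactions of the class, signs aside, the median is 0.3 kcal/mol for a reaction energy's shift and 0.2 kcal/mol for a difference's change, and 0.5 kcal/mol bounds the change in eight pairs out of ten; for the 148 pairs that can be ranked in the gas phase, the ranking in the conductor-like model of toluene is the same in 139, reversed in none and too close to call in 9; this pair was itself counted.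

Given a further pair from this class, estimate the difference in the conductor-like model of toluene by the one in the gas phase; eight times out of ten the two lie within 0.5 kcal/mol; the ranking is kept in 139 of 148 ranked pairs; for a single reaction energy the median shift is 0.3 kcal/mol, above the difference's 0.2 kcal/mol yet under two times that; what is measured is the change of medium, not the error of the continuum model.

The rule, applied to this pair, misses by 1.0 kcal/mol, outside the 0.5 kcal/mol allowed; the methoxymethyl member stays the lower member, in the gas phase and in the conductor-like model of toluene.

How often such an estimate holds was counted on some computed cases of the class; for further cases it may hold less often.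

On the same geometries the more reliable ωB97M-V/def2-TZVP gives gas-phase reaction energies of -49.8 kcal/mol for the 3,5-difluorophenyl member and -51.2 kcal/mol for the methoxymethyl member.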